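Look at what sits on the reacting atoms in this step: `CCc1ccc([C:7]2=[CH:8][C:10](=[O:4])[C:9](=[O:6])[N:1]2C)cc1>>CCc1ccc(/[C:7]([CH:8]=[C:10]=[O:4])=[N:1]\C)cc1.[C-:9]#[O+:6]`. N1 carries a methyl group, C7 carries a phenyl ring with an ethyl group in the para position, and C8 carries one hydrogen. As drawn, from left to right, this step is a loss of carbon monoxide from a pyrrole-2,3-dione to an imidoylketene.

What is the reactant? It is a five-membered ring, and you can walk round it: N1, C7, C8, C10, C9, and back to N1. C7 and C8 share the one carbon-carbon double bond of that ring. C10 and C9 stand side by side, and each is a carbonyl carbon, C10 with O4 and C9 with O6. Of these two, C9 is the one bonded to the ring nitrogen.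

Which atoms leave? C9 and O6, as one molecule of carbon monoxide. Look at the two ring bonds of C9: N1-C9 breaks and C9-C10 breaks, so the ring opens. Does any pair of atoms become newly bonded? No, every bond that remains joins atoms that were already neighbours. C9-O6 rises to a triple bond. What about the chain that stays behind? N1-C7 rises to a double bond, C8-C7 drops to a single bond, and C10-C8 rises to a double bond. What is new in the open chain is the ketene end: C10 now has two neighbours, O4 and C8, each joined to it by a double bond as drawn. N1 now has two neighbours as well, C7 and its methyl group.

The geometries come from B3LYP-D3(BJ)/def2-SVP; the barriers, electronic energies in the gas phase, count from the reactant at its lowest located minimum. From B3LYP/def2-SVP to B3LYP-D3(BJ)/def2-SVP this step's barrier goes from 45.9 kcal/mol to 45.7 kcal/mol: by -0.2 kcal/mol. The class's own record, 125 steps computed alike: a median move of -0.6 kcal/mol, eight of ten from -1.1 kcal/mol to -0.2 kcal/mol: this step lies at the upper edge of that span. The barrier at B3LYP/def2-SVP with the class's median added came within 0.5 kcal/mol of the barrier at B3LYP-D3(BJ)/def2-SVP in eight of ten or more of these steps: allow for as much on a next step of the class. This step's own sum, 45.3 kcal/mol, misses its barrier at B3LYP-D3(BJ)/def2-SVP by 0.4 kcal/mol: within the allowance; without the median added the miss is 0.2 kcal/mol; this step is itself among the 125 steps counted.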